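What do the reacting atoms carry in `COC(=O)[c:11]1[n:8][n:2][cH:4][n:5][n:10]1.CS[C:6]#[CH:3]>>COC(=O)[C@:11]12[N:8]=[N:2][C@H:4]([N:5]=[N:10]1)[C:6](SC)=[CH:3]2`?

The step drawn here, read from left to right, is a Diels-Alder reaction of an azine with an alkyne.

The azine is `COC(=O)[c:11]1[n:8][n:2][cH:4][n:5][n:10]1`, a six-membered ring of four nitrogens and two carbons. C11 carries the methyl ester group and has N8 and N10 as ring neighbours; C4 carries a hydrogen and has N2 and N5 as ring neighbours. The alkyne is `[CH:3]#[C:6]SC`, with the methylthio group on C6 and a hydrogen on C3.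

Which bonds change? Two bonds form: C11-C3 and C4-C6. The triple bond C3-C6 drops to a double bond. In the ring, C11-N8, C11-N10, N2-C4 and N5-C4 each drop to a single bond, while N8-N2 and N10-N5 each rise to a double bond.

What is new in the product? `COC(=O)[C@:11]12[CH:3]=[C:6](SC)[C@H:4]([N:2]=[N:8]1)[N:5]=[N:10]2` is bicyclic, with C11 and C4 as bridgeheads linked by three two-atom bridges: N8-N2, N10-N5 and C3-C6. C11 now bears the ester group, C4 a hydrogen, C3 a hydrogen and C6 the methylthio group.

Gas phase, electronic energies, barriers from the separated molecules; the geometries come from B3LYP-D3(BJ)/def2-SVP. The barrier of this step: 9.4 kcal/mol at B3LYP-D3(BJ)/def2-SVP; 12.1 kcal/mol at B3LYP-D3(BJ)/def2-TZVP; the move, +2.7 kcal/mol. The moves of 182 steps computed alike in its class have the median +3.0 kcal/mol; eight of ten are found in the span from +2.5 kcal/mol to +4.0 kcal/mol: this step lies inside that span. For a next step computed alike expect the barrier at B3LYP-D3(BJ)/def2-TZVP within 1.0 kcal/mol of its barrier at B3LYP-D3(BJ)/def2-SVP plus the class's median: the sum lay that near in eight of ten or more of the steps counted. Left as it stands, this step's 9.4 kcal/mol at B3LYP-D3(BJ)/def2-SVP lies 2.7 kcal/mol from its barrier at B3LYP-D3(BJ)/def2-TZVP; the sum with the median is 12.4 kcal/mol, 0.3 kcal/mol the distance left: within the allowance. The 182 steps counted include this step.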